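`[BH3-:4][NH3+:6].Clc1ccc(C[CH:8]=[O:3])cc1`

H6-O3 forms, H4-C8 forms, H6-N6 breaks, B4-H4 breaks, and C8-O3 drops to a single bond, all in the same step as drawn. That is two molecules in and two molecules out.

Partner one is ammonia borane, `[BH3-][NH3+]`, with labels `[BH3-:4][NH3+:6]`. Boron is B4 and nitrogen is N6, bonded directly to each other. As drawn, B4 carries a formal minus charge and N6 a formal plus charge. Each of the two atoms holds three hydrogens: H4 is one of the three on B4, H6 one of the three on N6. There is no carbon group on either atom, just hydrogens.

Partner two is an aldehyde, `O=CCc1ccc(Cl)cc1`, with labels `Clc1ccc(C[CH:8]=[O:3])cc1`. C8 is the carbonyl carbon and O3 its oxygen. C8 holds one hydrogen and a methylene group. That methylene links C8 to a six-membered benzene ring, and the ring has a chlorine para to the methylene. So the carbonyl group and the ring are separated by that one methylene carbon.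

On the product side, the boron-nitrogen piece is the aminoborane `BN`, with labels `[BH2:4][NH2:6]`. B4 and N6 are still bonded to each other, each holds two hydrogens, and neither carries a formal charge. The organic product is the primary alcohol `OCCc1ccc(Cl)cc1`, with labels `Clc1ccc(C[CH2:8][OH:3])cc1`. In it C8 holds two hydrogens and O3 is a hydroxyl oxygen. The methylene group stays next to C8, and the benzene ring stays on that methylene with its chlorine in the same para position.

For this reaction's class there is a card, counted over 43 reactions that we computed ourselves; as drawn, each is a transfer of two hydrogens from an amine borane to a carbonyl group, and each has a path that joins its two ends; all of them pair ammonia borane or an amine borane with an aliphatic aldehyde. At ωB97M-V/def2-TZVP//B3LYP-D3(BJ)/def2-SVP in the gas phase, all energies are electronic; a barrier counts from the separated molecules. The card's barriers have a median of 2.9 kcal/mol; eight of ten lie between 0.8 kcal/mol and 5.4 kcal/mol. With each member left out in turn, the median of the others misses its barrier by 1.8 kcal/mol on the mean and comes within two kcal/mol for 65% of them. This reaction's own estimate, made without it, is 3.2 kcal/mol. Computed for this reaction itself, the barrier is 0.9 kcal/mol. Against the card's middle eight tenths this barrier lies at the span's lower edge. The estimate missed by 2.3 kcal/mol, too high; that is about as large as the card's mean error of 1.8 kcal/mol. At the saddle point, for H6-O3 eight of ten of the card's reactions have 1.33 Å to 1.41 Å, the card estimates 1.38 Å, and the calculation gives 1.38 Å; for H4-C8 eight of ten of the card's reactions have 1.36 Å to 1.42 Å, the card estimates 1.40 Å, and the calculation gives 1.37 Å; for H6-N6 eight of ten of the card's reactions have 1.13 Å to 1.16 Å, the card estimates 1.14 Å, and the calculation gives 1.15 Å; for B4-H4 eight of ten of the card's reactions have 1.35 Å to 1.38 Å, the card estimates 1.37 Å, and the calculation gives 1.38 Å. By how far its bonds have changed, this is an early transition state.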